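Which bonds form and which break in each of these? On the board we have `C=[C:4]1C[N:7]1C.[H][H]>>C=[CH:4]C[NH:7]C`, the first reaction, and `O=[C:9]=[O:12].C=[CH:2][NH2:1]>>C=[CH:2][O:12][C:9](=O)[NH2:1]`, the second reaction.

We take the first reaction slowly, one atom at a time. Two bonds form there, C4-Ha and N7-Hb. Two bonds break, Ha-Hb and N7-C4. Dihydrogen gives up the one bond it has, and its two atoms end on different neighbours: Ha on C4, Hb on N7. The nitrogen compound is a three-membered ring built from C4, a methylene carbon and N7. N7 carries a methyl group, and C4 carries a methylene end through a carbon-carbon double bond that lies outside the ring. N7-C4 is a ring bond, so the ring opens when it breaks. What we read at the end is an open chain, an allyl amine. The double bond still stands at C4, which now holds Ha. N7 starts with three bonds to carbon and ends with two bonds to carbon and one to Hb. In short, C4 trades N7 for Ha, and N7 trades C4 for Hb. At the transition state the reacting atoms form a ring of four atoms: C4, Ha, Hb and N7.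

Now we turn to the second reaction and read it the same way. Carbon dioxide brings C9 and O12. Vinylamine brings C2 and N1, with the amino group N1 sitting on the inner carbon C2 of a vinyl group. Two bonds form, C9-N1 and C2-O12. One bond breaks, N1-C2. C9-O12 drops to a single bond. Following the groups around the board, we see the vinyl group leave N1 and end on O12, while the amino group ends on C9. C9 starts with two double bonds to oxygen. It ends with single bonds to N1 and O12 and one double bond to the unlabelled oxygen. What is there at the end that was not there at the start is a carbamate, with the vinyl group on its O12 side. The reacting atoms again form a ring of four atoms at the transition state: C9, N1, C2 and O12.

Let us write the two columns next to each other. In each drawing a nitrogen gives up a bond to carbon and takes on a new partner. In each drawing a carbon-carbon double bond runs from the left of the arrow to the right untouched. No atom in either drawing carries a formal charge.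

The columns part in plenty of places too. The first reaction opens a ring, and the second reaction has no ring in any drawn molecule. Oxygen appears only in the second reaction, where the product bears a carbonyl group. The nitrogen of the first reaction carries a methyl group, and the nitrogen of the second reaction carries two hydrogens on both sides of the arrow. The hydrogens of the vinyl group in the second reaction also stay where they are drawn. In the first reaction, the atoms of dihydrogen sit right at the bonds we have been listing.

Setting the two columns side by side, we note that one or more of the bonds that form or break in the first reaction end at a hydrogen atom, in the second reaction none does; both start from two molecules and end as one; the two are paired because their electronic barriers lie within 5.0 kcal/mol, their heavy atoms within three, they share no molecule and are not of one class.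

The level is ωB97M-V/def2-TZVP on geometries from B3LYP-D3(BJ)/def2-SVP in the gas phase throughout; each barrier is counted from the separated molecules. Temperature 298.15 K; zero-point and thermal terms from a frequency calculation at B3LYP-D3(BJ)/def2-SVP.

The barrier of the first reaction, kind by kind, in kcal/mol: 67.1 (electronic energy), 69.1 (with zero-point energy), 67.3 (enthalpy), 76.1 (free energy, harmonic, 1 atm), 74.2 (free energy, low modes after Grimme, 1 M). For the second reaction, in kcal/mol: 67.5 in electronic energy, 68.1 with zero-point energy, 66.9 as an enthalpy, 78.2 as a free energy (harmonic, 1 atm), 76.4 as a free energy (low modes after Grimme, 1 M).

At 298.15 K a move of the standard state from 1 atm to 1 M takes 1.9 kcal/mol (RT ln 24.46) off both free-energy barriers: two molecules become one saddle point in each reaction. What is left of the last step once the standard state is set aside, 0.0 in the first reaction and +0.1 kcal/mol in the second, is the low modes' treatment after Grimme.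

In electronic energy the two barriers lie within 1.0 kcal/mol of each other; in free energy (low modes after Grimme, 1 M) the second reaction's is the higher by 2.2 kcal/mol. Zero-point energy changes the first reaction's barrier less the second's by +1.4, the step to enthalpy by -0.6, the step to free energy by -2.5 and the last step by -0.1 kcal/mol: -1.8 kcal/mol in all, from -0.4 kcal/mol in electronic energy to -2.2 kcal/mol in free energy (low modes after Grimme, 1 M); a plus raises the first reaction's barrier against the second's. The largest of the four parts is that of the step to free energy; that step leads in 42 of every 100 pairs of this kind (a hydrogen at the changing bonds in one reaction alone; both from two molecules to one) chosen as this one is, computed alike, in which one step leads at all; the parts of the step to free energy and of zero-point energy have opposite signs. From enthalpy to free energy (harmonic, 1 atm) the second reaction's barrier shifts by +11.3 and the first reaction's by +8.8 kcal/mol; 2.5 kcal/mol lies between the two steps, and the higher one is the second reaction's. Of the first reaction's step of +8.8 kcal/mol from enthalpy to free energy (harmonic, 1 atm), translation gives +8.3, rotation +0.9, the vibrations -0.4 kcal/mol. Of the second reaction's step of +11.3 kcal/mol from enthalpy to free energy (harmonic, 1 atm), translation gives +10.5, rotation +2.6, the vibrations -1.8 kcal/mol. From the motion of whole molecules (translation and rotation) come 3.9 kcal/mol between the two steps, and 1.4 kcal/mol of that is taken back by the vibrations; in 82 of 100 pairs of this kind in which this step leads the larger of the two differences comes from the motion of whole molecules. In 67 of 100 pairs of this kind the zero-point step is the lower where a hydrogen is among the atoms whose bonds form or break; in this pair it is the other way round; here every pair of the kind is counted, whichever step leads, and only the two zero-point steps are compared.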